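Let us put `C#C[c:3]1[cH:9][n:7][nH:6][cH:1]1` on the board and read it as drawn. It is a five-membered ring with two neighbouring nitrogens, N6 and N7. N6 carries a hydrogen and is bonded to C1. N7 is bonded to C9. C1 and C9 each carry a hydrogen, and both are bonded to C3, the ring carbon that bears the ethynyl group. On the product side we draw `C#C[C:3]#[CH:1]` and `[N+:7](#[CH:9])[NH-:6]`. To get from one side to the other, C3-C9 breaks and C1-N6 breaks. The ring carbons C3 and C1 leave with the ethynyl group as a four-carbon chain in which C3-C1 is drawn as a triple bond. C9, N7 and N6 leave as a three-atom fragment in which C9-N7 is drawn as a triple bond, with a formal positive charge on N7 and a formal negative charge on N6. No atom migrates and no new bond forms. The five reacting atoms make up the ring of the transition state.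

What would one expect from these drawings alone? The forecaster reasoned that the ring would give up the special stabilisation of its cyclic conjugation, and that two single bonds would be traded for pi bonds housed in a costly dipole. It expected the products to lie high above the reactant, and it expected the transition state to lie higher still. From that the forecaster concluded that the transition state would be late. On the sequence, the forecaster argued that the carbon end of the three-atom fragment should hold on more tightly, and that the ethynyl group on C3 should keep C3 engaged with C9. It thought that C1-N6 would be the weaker link and should give way before C3-C9. The forecaster pictured a single saddle, and it expected no intermediate between the two events.

Now we walk along the path, and we need our conventions before any number goes on the board. For the energies, the level is B3LYP-D3(BJ)/def2-SVP in the gas phase and the energies are given in electronic energy, unless something else is named; a barrier is counted from the minimum at the reactant end of the path. For the bonds, by bond order is meant the Wiberg bond order in the IAO basis, by charge the IAO charge.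

We begin in the first part of the stretch and look at the two ring bonds that have to go: at 24% of the stretch of the path in which the bonds change the electronic energy at B3LYP-D3(BJ)/def2-SVP in the gas phase is 50.6 kcal/mol above the minimum at the reactant end of the path, with C3-C9 at 1.74 Å (bond order 0.94), C1-N6 at 1.68 Å (0.98).

Where is the top? The calculation places it as follows: the transition state comes at 78% of the stretch of the path in which the bonds change. On its position, the blind forecast that the transition state would be late holds: judged by how far the bond changes have come, the transition state is late.

How high is it? The calculation gives a barrier of 114.3 kcal/mol in electronic energy above the minimum at the reactant end of the path at B3LYP-D3(BJ)/def2-SVP in the gas phase. Beside it, on the same geometry, stands a barrier of 120.2 kcal/mol in electronic energy above the minimum at the reactant end of the path at ωB97M-V/def2-TZVP//B3LYP-D3(BJ)/def2-SVP in the gas phase. On the height, the blind forecast of 75.0 kcal/mol for the barrier in electronic energy above the minimum at the reactant end of the path at B3LYP-D3(BJ)/def2-SVP in the gas phase came out 39.3 kcal/mol too low.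

Next we ask how the two breaking bonds share the work. For the carbon-carbon bond, C3-C9 reaches half of its change at 47% of the stretch of the path in which the bonds change. For the carbon-nitrogen bond, C1-N6 reaches half of its change at 50% of that stretch. On the sequence, the blind forecast that C1-N6 would change before C3-C9 along the path does not hold: along the path C3-C9 and C1-N6 change together.

Is there any pause on the way? On the shape of the path, the forecast that the path would run in one stage holds: the path has a single stage.

Finally we go beyond the top to the product end of the stretch and look once again at the two distances between the fragments: at 98% of the stretch of the path in which the bonds change the electronic energy at B3LYP-D3(BJ)/def2-SVP in the gas phase is 111.2 kcal/mol above the minimum at the reactant end of the path, with C3-C9 at 2.64 Å (bond order 0.07), C1-N6 at 2.49 Å (0.10).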